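`CC[N:7]=[N+:5]=[N-:6].CC[C:9](C)=[CH2:1]`

Five atoms make up the ring in which the bonds of this cycloaddition change: N7, N5 and N6 of the azide, and C9 and C1 of the alkene. The azide is `CC[N:7]=[N+:5]=[N-:6]`, in which N7 carries the ethyl group, N5 is the central nitrogen with the formal positive charge, and N6 is the terminal nitrogen with the formal negative charge. The alkene is `CC[C:9](C)=[CH2:1]`, whose C9 bears a methyl and an ethyl group while C1 is an unsubstituted methylene end. The product, `CC[N:7]1[N:5]=[N:6][C@@:9](C)(CC)[CH2:1]1`, is a five-membered heterocycle.

Reading the drawn structures against one another fixes what has to happen. N7-C1 forms, joining the substituted nitrogen to the methylene carbon. N6-C9 forms, joining the terminal nitrogen to the carbon with two alkyl groups, which thereby becomes a stereocentre with four different neighbours. C1-C9 drops to a single bond, and N7-N5 drops to a single bond as well. A double bond between N5 and N6 remains in the drawn product.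

The structures leave several things open. How high is the barrier? Where on the path does the transition state lie? How does each of the two new bonds, whose carbon ends are so differently substituted, develop along the path?

Two conventions are needed in order to follow the path. On the bonding side, by bond order is meant the Wiberg bond order in the IAO basis, by charge the IAO charge. On the energy side, what follows is electronic energy at B3LYP-D3(BJ)/def2-SVP in the gas phase wherever nothing else is named, with each barrier counted from the complex of the two partners.

The natural place to begin is the reactant end of the path, where the quantities of interest are the two nitrogen-carbon separations across the ring. In the computed path, 4% into the stretch of the path in which the bonds change, the electronic energy at B3LYP-D3(BJ)/def2-SVP in the gas phase stands at 11.0 kcal/mol above the complex of the two partners; N7-C1 is 2.51 Å long (bond order 0.06), N6-C9 is 2.58 Å long (0.06).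

The next matter is the location of the saddle point. According to the calculation, the transition state lies at 42% of the stretch of the path in which the bonds change, and judged by how far the bond changes have come, the transition state is early. The height of that saddle point comes out as a barrier of 19.5 kcal/mol in electronic energy above the complex of the two partners at B3LYP-D3(BJ)/def2-SVP in the gas phase. A single-point evaluation on the same geometry yields a barrier of 24.4 kcal/mol in electronic energy above the complex of the two partners at ωB97M-V/def2-TZVP//B3LYP-D3(BJ)/def2-SVP in the gas phase.

Beyond the saddle point the question of the two new bonds can be taken up individually. For the bond at the methylene end, N7-C1 is half changed at 54% of the stretch of the path in which the bonds change. For the bond at the substituted carbon, N6-C9 is half changed at 53% of that stretch. As to the overall form of the process, along the path the bonds change in one stage.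

What remains is the product end, where the same two contacts are to be inspected as ring bonds of the heterocycle: 98% into the stretch of the path in which the bonds change, the electronic energy at B3LYP-D3(BJ)/def2-SVP in the gas phase stands at 14.3 kcal/mol below the complex of the two partners; N7-C1 is 1.56 Å long (bond order 0.92), N6-C9 is 1.61 Å long (0.89).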